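What happens when this bromine-bearing nitrile oxide meets this fluorinated ring ketone, and how should I read the barrier of the step?

The bonds change in a ring of five reacting atoms at the saddle point, three from one molecule and two from the other, and the drawn reaction carries their labels: `Br[C:5]#[N+:2][O-:6].O=C1CCC[CH:4]=[C:9]1F>>O=C1CCC[C@H:4]2[O:6][N:2]=[C:5](Br)[C@@:9]12F`. As drawn, from left to right, this step is a 1,3-dipolar cycloaddition of a nitrile oxide to an alkene.

Take the two molecules in turn. The nitrile oxide `[O-:6][N+:2]#[C:5]Br` is a chain of C5, N2 and O6 with a bromine on C5. C5 is joined to N2 by a triple bond. N2 carries a formal plus charge, and O6, singly bonded to N2, carries a formal minus charge. The alkene `O=C1CCC[CH:4]=[C:9]1F` is a six-membered ring ketone whose double bond is C4-C9. C9 stands next to the ketone carbon and bears a fluorine. C4 bears a hydrogen and is joined to the first of three methylene groups that lead round the ring to the ketone carbon.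

Two bonds form in this step. C5-C9 forms, joining the bromine-bearing carbon to the fluorine-bearing carbon. O6-C4 forms, joining the oxygen to the hydrogen-bearing carbon. C5-N2 drops to a double bond, and C9-C4 drops to a single bond. Every atom of both molecules stays in the product.

The product holds a new isoxazoline ring, closed through O6, N2, C5, C9 and C4 and sharing C4-C9 with the six-membered ring, and it carries no formal charge. C5 bears the bromine and a double bond to N2, C9 now bears fluorine, C5, C4 and the ketone carbon, and C4 bears hydrogen, O6, C9 and a methylene group. The drawing fixes the configuration at C4 and C9.

B3LYP-D3(BJ)/def2-SVP, gas phase, for energies, geometries and harmonic frequencies alike; in this class two molecules meet at the saddle point, and both barriers count from the separated molecules. Vibrations keep half a quantum each even at absolute zero: the zero-point energy; its change on the way to the saddle point goes into the barrier. 5.5 kcal/mol in electronic energy, 5.8 kcal/mol with zero-point energy: a correction of +0.3 kcal/mol. 1,460 reactions of the class are counted: their median correction is +0.8 kcal/mol, and four of five run from +0.2 kcal/mol to +1.2 kcal/mol. What to try on a further reaction of the class: add 0.8 kcal/mol, allow a margin of 0.6 kcal/mol; at least four cases in five stayed inside that. For this reaction the sum is 6.3 kcal/mol, the computed barrier 5.8 kcal/mol: a gap of 0.5 kcal/mol, inside the margin.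

How often such an estimate holds was counted on some computed cases of the class; for further cases it may hold less often.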